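On the left of `CC(=O)[C:2]#[N+:4][N-:1]C.C1COC([C:5]#[N:8])O1>>CC(=O)[c:2]1[n:4][n:1](C)[c:5](C2OCCO2)[n:8]1` an acetyl group sits on C2 and a methyl group on N1, with N4 between them, carrying the formal plus charge while N1 carries the formal minus. On the other molecule, the cyano group is attached to a ring carbon. That ring, as drawn, has five members, two of them oxygen, and it comes through the step untouched in the drawing. Partner A is `C[N-:1][N+:4]#[C:2]C(C)=O`, which bears N1, C2 and N4, and partner B is `[N:8]#[C:5]C1OCCO1`, which bears C5 and N8. The step drawn here, read from left to right, is a 1,3-dipolar cycloaddition of a nitrile imine to a nitrile.

Two bonds have to form: C2-N8 and N1-C5. C2 gets tied to N8 and N1 to C5, so a new ring of C2, N4, N1, C5 and N8 closes. As a bench chemist I want to know a few plain things about this pair. How close do the two ends have to come at the saddle point? Where does that point lie between the starting materials and the product?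

At the saddle point the reacting atoms form a ring of five atoms, with 2.20 Å for C2-N8 and 2.23 Å for N1-C5 at the transition state. In the product the same contacts are real bonds, with C2-N8 measuring 1.37 Å at the product end of the path and N1-C5 measuring 1.36 Å. Bond orders are Wiberg bond orders in the IAO basis and charges are IAO charges, at B3LYP-D3(BJ)/def2-SVP. Does one new bond get further than the other? C2-N8 has covered 18% of the way to its product bond order at the transition state, and N1-C5 has covered 16% of the way to its product bond order. C2-N8 and N1-C5 are about equally far along at the transition state. Among the bonds already in place, the saddle point shows a bond order of 2.01 for C2-N4 at the transition state, a bond order of 1.47 for N4-N1 and a bond order of 2.65 for N8-C5. The transition state is early, and the path runs in one stage.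

Which partner gives electrons on the way there? In the calculation, partner A has given up 0.06 e of charge at the transition state, and partner B has taken up 0.06 e of charge at the transition state.

Now for the energy. Barriers are counted from the separated molecules; unless something else is named they are given in electronic energy, in the gas phase, at ωB97M-V/def2-TZVP//B3LYP-D3(BJ)/def2-SVP. What does it cost to bend each partner into its saddle-point shape? Here the electronic distortion energy of partner B at B3LYP-D3(BJ)/def2-SVP in the gas phase, 3.1 kcal/mol, is smaller than that of partner A, 13.9 kcal/mol. Against that cost stands what the bent partners get back from each other, and the calculation finds an electronic interaction energy of -16.8 kcal/mol between the two distorted partners at the transition state at B3LYP-D3(BJ)/def2-SVP in the gas phase.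

How high is the pass, then? The computed answer is a barrier of 5.3 kcal/mol in electronic energy above the separated molecules at ωB97M-V/def2-TZVP//B3LYP-D3(BJ)/def2-SVP in the gas phase. And where does the step end? It finishes with a -88.6 kcal/mol reaction energy in electronic energy between the separate, relaxed molecules of the two sides at ωB97M-V/def2-TZVP//B3LYP-D3(BJ)/def2-SVP in the gas phase.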